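`C[C:1]1(C)[CH:7]=[CH:6][CH:4]=[C:2](c2cc(F)cc(F)c2)[S:8]1`

Two methyl groups sit on C1 of `C[C:1]1(C)[CH:7]=[CH:6][CH:4]=[C:2](c2cc(F)cc(F)c2)[S:8]1`, and C2 carries a phenyl ring with a fluorine atom on each of the two positions meta to its point of attachment. S8 stands between these two carbons, while C7, C6 and C4 each carry one hydrogen. The product as drawn is `C[C:1](C)=[CH:7]/[CH:6]=[CH:4]\[C:2](c1cc(F)cc(F)c1)=[S:8]`.

As drawn, from left to right, this step is a six-electron ring opening of a 2H-thiopyran, in which the bond from sulfur to the saturated ring carbon breaks, to an open-chain thiocarbonyl compound with a cis middle double bond.

The heterocycle of the reactant has six ring atoms, five of them carbon and one sulfur. On this side S8 has two single bonds, to C1 and to C2, and the ring carries two double bonds, C7-C6 and C4-C2. C1 has four single bonds: to S8, to C7 and to its two methyl carbons. On the product side S8 is bonded to C2 alone, as the terminal atom of an open chain. S8-C1 is the one bond that is gone, and no new bond joins atoms that stood apart in the reactant. S8-C2 rises to a double bond, C1-C7 rises to a double bond, and C6-C4 rises to a double bond. C7-C6 drops to a single bond, and C4-C2 drops to a single bond. In the product, C2 is the thiocarbonyl carbon and bears the difluorophenyl ring directly. C1 stands at the other end of the chain as an alkene carbon with two methyl groups and no hydrogen.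

Reaction energies are differences between the reactant and the product, each at its lowest located minimum; the geometries come from B3LYP-D3(BJ)/def2-SVP and stay the same at both levels; the comparison is of electronic energies in the gas phase. For this step the calculation gives a reaction energy of 14.0 kcal/mol at B3LYP-D3(BJ)/def2-SVP and of 20.6 kcal/mol at ωB97M-V/def2-TZVP: the reaction energy shifts by +6.6 kcal/mol. Over 290 counted steps of this class, the shift has its median at +5.6 kcal/mol; +3.8 kcal/mol to +7.0 kcal/mol holds eight of ten; among those counted, this step lies inside that span. On a further step of the class, the reaction energy at ωB97M-V/def2-TZVP is estimated as the one at B3LYP-D3(BJ)/def2-SVP plus 5.6 kcal/mol, usually to within 1.8 kcal/mol (how far the span above reaches from its median); that margin is on the change of level alone. Applied to this step, the rule turns 14.0 kcal/mol into 19.6 kcal/mol (plus 5.6 kcal/mol); at ωB97M-V/def2-TZVP the calculation gives 20.6 kcal/mol, 1.0 kcal/mol away, inside the margin.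

How often such an estimate holds was counted on some computed cases of the class; for further cases it may hold less often.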